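Which bonds have to be made and broken in `O=[C:3]=[CH:8]Br.C1CC([CH:1]=[O:5])C1>>O=[C:3]1[C@@H:8](Br)[C@H:1](C2CCC2)[O:5]1`? C8-C1 forms and C3-O5 forms. C8-C3 drops to a single bond, and C1-O5 drops to a single bond. Two bonds form and none breaks.

What do the two molecules bring to these changes? The ketene `O=[C:3]=[CH:8]Br` has C3 as its central carbon, doubly bonded to a terminal oxygen on one side and to C8 on the other. C8 carries a bromine and a hydrogen. The aldehyde `[O:5]=[CH:1]C1CCC1` has C1 doubly bonded to O5, and C1 also carries a hydrogen and a cyclobutyl group.

Which atom goes with which? Each end of the aldehyde's double bond finds its own atom of the ketene: C1 joins C8, and O5 joins C3. The terminal oxygen on C3 stands outside the list of changes, and the drawn product still shows it doubly bonded to C3.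

What comes out of these pairings? The product is `O=[C:3]1[O:5][C@@H:1](C2CCC2)[C@@H:8]1Br`. The atoms C3, C8, C1 and O5 now close a four-membered ring, a lactone in which C3 is the carbonyl carbon and O5 is the ring oxygen. The bromine stays on C8 and the cyclobutyl group stays on C1. Both C8 and C1 are stereocentres in the drawn product.

How high is the saddle point on the way to this ring?

Energies are electronic, at B3LYP-D3(BJ)/def2-SVP; the barrier is counted from the complex of the two partners; each number in a solvent rests on single points at the gas-phase geometries and is set against the gas phase; 0.5 kcal/mol or less counts as about the same. One saddle point carries the complex of the ketene and the aldehyde over to the lactone, and C8-C1 and C3-O5 form in the same step. The calculation gives this step a barrier of 20.1 kcal/mol in the gas phase.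

In acetonitrile the conductor-like model lowers the barrier by 3.4 kcal/mol and SMD lowers it by 4.2 kcal/mol. In toluene the conductor-like model lowers the barrier by 1.7 kcal/mol and SMD lowers it by 2.1 kcal/mol. Of the two solvents in the conductor-like model, acetonitrile gives the lower barrier, by 1.7 kcal/mol.

By charge is meant the IAO charge. The labelled atoms are, as drawn, C3 and C8 of the ketene and C1 and O5 of the aldehyde: at them C8-C1 forms, C3-O5 forms, C8-C3 drops to a single bond and C1-O5 drops to a single bond. At the transition state the labelled atoms bear 0.11 e less charge, signs aside, than at the reactant end of the path. In every 100 steps computed alike whose labelled atoms bear over 0.10 e less charge, signs aside, at the transition state, acetonitrile in the conductor-like model lowers the barrier in 31, raises it in 33 and leaves it about the same in 36: this step belongs to the 31 with the lower barrier; in SMD acetonitrile lowers this step's barrier.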